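`CC(C)[C:2](C)=[C:9]=O.[CH2:6]=[O:3]`

Two bonds have to be made in this step: C2-C6 and C9-O3. Two others lose a bond order: C2-C9 drops to a single bond, and C6-O3 drops to a single bond. The ketene `C[C:2](=[C:9]=O)C(C)C` carries a methyl group and an isopropyl group on C2, and C2 is doubly bonded to C9. Formaldehyde, `[CH2:6]=[O:3]`, brings its methylene end, C6, and its oxygen, O3. C6 ends up on C2 and O3 on C9, and the oxygen of the ketene stays on C9 as a carbonyl group. The product `CC(C)[C@:2]1(C)[CH2:6][O:3][C:9]1=O` is a four-membered ring of C2, C9, O3 and C6, and C2 now bears four different substituents.

The saddle point and the minima on both sides were optimised at B3LYP-D3(BJ)/def2-SVP in the gas phase, and every other level here is a single point on those structures. How high is the saddle point at the level of the optimisation? What do the other levels give for these same structures? And how far apart do the numbers lie from one level to the next?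

Energies are given in electronic energy at B3LYP-D3(BJ)/def2-SVP in the gas phase, unless something else is named, and a barrier is counted from the separated molecules. For the path from ketene and formaldehyde to the ring, the calculation finds a barrier in electronic energy above the separated molecules at B3LYP-D3(BJ)/def2-SVP in the gas phase that comes to 20.8 kcal/mol. A single point with the same basis set brings a barrier in electronic energy above the separated molecules at B3LYP/def2-SVP//B3LYP-D3(BJ)/def2-SVP in the gas phase that comes to 26.4 kcal/mol. With the basis set changed, the step has a barrier in electronic energy above the separated molecules at B3LYP-D3(BJ)/6-31G(d)//B3LYP-D3(BJ)/def2-SVP in the gas phase that comes to 19.4 kcal/mol. The last level in the row changes both method and basis set, and the saddle point there comes with a barrier in electronic energy above the separated molecules at M06-2X/def2-TZVP//B3LYP-D3(BJ)/def2-SVP in the gas phase that comes to 24.9 kcal/mol.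

Now the two ends of the step, the separate molecules on one side and the ring on the other. The optimised structures have a -39.2 kcal/mol reaction energy in electronic energy between the separate, relaxed molecules of the two sides at B3LYP-D3(BJ)/def2-SVP in the gas phase. The single point with the same basis set yields a -34.3 kcal/mol reaction energy in electronic energy between the separate, relaxed molecules of the two sides at B3LYP/def2-SVP//B3LYP-D3(BJ)/def2-SVP in the gas phase. For the changed basis set, the ring formation carries a -39.6 kcal/mol reaction energy in electronic energy between the separate, relaxed molecules of the two sides at B3LYP-D3(BJ)/6-31G(d)//B3LYP-D3(BJ)/def2-SVP in the gas phase. The last level in the row assigns the ring formation a -38.8 kcal/mol reaction energy in electronic energy between the separate, relaxed molecules of the two sides at M06-2X/def2-TZVP//B3LYP-D3(BJ)/def2-SVP in the gas phase.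

The barriers can now be set against the level of the optimisation, in the same order. Going from B3LYP-D3(BJ)/def2-SVP to B3LYP/def2-SVP//B3LYP-D3(BJ)/def2-SVP, in electronic energy in the gas phase, raises the barrier, counted from the separated molecules, by 5.5 kcal/mol. For the change of basis set, going from B3LYP-D3(BJ)/def2-SVP to B3LYP-D3(BJ)/6-31G(d)//B3LYP-D3(BJ)/def2-SVP, in electronic energy in the gas phase, lowers the barrier, counted from the separated molecules, by 1.5 kcal/mol. With method and basis set both changed, going from B3LYP-D3(BJ)/def2-SVP to M06-2X/def2-TZVP//B3LYP-D3(BJ)/def2-SVP, in electronic energy in the gas phase, raises the barrier, counted from the separated molecules, by 4.1 kcal/mol.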